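Start with what you can read straight off the drawing, and ask which groups sit on the ring carbons: a methylene group on one, a carbonyl oxygen on another, and a methyl group with a pyridine ring on the third. Here is the reaction as drawn: `C=[C:7]1[O:5][C:2](=O)[C@:4]1(C)c1cccnc1>>C=[C:7]=[O:5].C[C:4](c1cccnc1)=[C:2]=O`. As drawn, from left to right, this step is a [2+2] cycloreversion of a 4-alkylidene beta-lactone to two ketenes.

What does the reactant hold? Its four-membered ring runs from C2 to C4 to C7 to O5 and back to C2. C7 carries the methylene group through a double bond and is joined to O5 and C4. C2 carries the carbonyl oxygen and is joined to O5 and C4. O5 is the ring oxygen, and it stands between C2 and C7. And C4? It is a quaternary stereocentre with no hydrogen on it. It bears the methyl group and the pyridine ring, which is attached through the ring carbon two bonds from its nitrogen. No bond of the pyridine ring changes.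

Which bonds do change? C4-C7 breaks and C2-O5 breaks: these are the two ring bonds that share no atom. The other two ring bonds remain, and each gains a second bond: C4-C2 rises to a double bond, and O5-C7 rises to a double bond. What comes apart? One ketene is `C=[C:7]=[O:5]`, in which C7 bears the methylene group and a double bond to O5. The other is `C[C:4](=[C:2]=O)c1cccnc1`, in which C4 bears the methyl group, the pyridine ring and a double bond to C2, and C2 bears its carbonyl oxygen.

The geometries come from B3LYP-D3(BJ)/def2-SVP; the barriers, electronic energies in the gas phase, count from the reactant at its lowest located minimum. The barrier of this step: 49.3 kcal/mol at B3LYP/def2-SVP; 47.6 kcal/mol at B3LYP-D3(BJ)/def2-SVP; the move, -1.7 kcal/mol. Over 42 steps of the class, computed alike, that change has a median of -1.3 kcal/mol; its middle eight tenths run from -1.9 kcal/mol to -1.0 kcal/mol: this step lies inside that span. For a next step of this class computed alike: add the class's median to the barrier at B3LYP/def2-SVP and allow for 0.6 kcal/mol: in eight of ten or more of these steps the sum lay that near the barrier at B3LYP-D3(BJ)/def2-SVP. This step's own sum, 48.0 kcal/mol, misses its barrier at B3LYP-D3(BJ)/def2-SVP by 0.4 kcal/mol: within the allowance; with nothing added the two barriers lie 1.7 kcal/mol apart; this step is one of the 42 steps counted.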